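Methylthio member: `Cl[C:1]#[N+:5][N-:9]c1ccccc1.CS[C:3]#[CH:4]>>CS[c:3]1[n:9](-c2ccccc2)[n:5][c:1](Cl)[cH:4]1`

Methyl member: `Cl[C:1]#[N+:5][N-:9]c1ccccc1.C[C:3]#[CH:4]>>C[c:3]1[n:9](-c2ccccc2)[n:5][c:1](Cl)[cH:4]1`

One class holds both reactions shown: taken from left to right as drawn, either one is a 1,3-dipolar cycloaddition of a nitrile imine to an alkyne.

Same in both: the nitrile imine on the left-hand side, a chain of C1, N5 and N9, with chlorine on C1, a phenyl group on N9, a triple bond C1-N5, a formal plus charge on N5 and a formal minus charge on N9. Beside it stands a terminal alkyne, with C3 triple-bonded to C4 and a hydrogen on C4. The right-hand side of each reaction is one molecule, with a ring of five atoms running C1, N5, N9, C3, C4, and the formal charges are gone. New on the right are two bonds, C1-C4 and N9-C3, and these close the ring. No link between two atoms is gone outright: C1-N5 and C4-C3 are triple on the left and double in the ring as drawn. The one changed group: the methylthio member has a methylthio group, attached through sulphur, where the methyl member has a methyl group. On the left it sits on the alkyne carbon C3, on the right on the ring carbon C3. In both members, then, it stands directly on an atom whose bonds change, at one end of the new N9-C3 bond.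

Lower means further towards the negative; at 1.0 kcal/mol or less apart, two reaction energies are too close to call; for both members the reaction energy is taken between the separate, relaxed molecules of the two sides, right-hand side less left-hand side; what is compared throughout is the electronic reaction energy in the gas phase; reactants and products keep the structures optimised at B3LYP-D3(BJ)/def2-SVP, at whichever level their energy is computed.

At B3LYP-D3(BJ)/def2-SVP, -112.7 kcal/mol is computed as the reaction energy of the methylthio member, -111.4 kcal/mol as that of the methyl member; the difference comes to 1.3 kcal/mol, and the lower value belongs to the methylthio member.

For the reaction energy at B3LYP-D3(BJ)/def2-TZVP the calculation returns -104.3 kcal/mol for the methylthio member and -103.9 kcal/mol for the methyl member: a difference of 0.4 kcal/mol, too close to call.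

Run the methyl member's reaction forwards and the methylthio member's backwards, on paper: the energy of that exchange is the methyl member's reaction energy less the methylthio member's.

As the level changes, the methylthio member's reaction energy shifts by +8.4 kcal/mol, the methyl member's by +7.5 kcal/mol; the difference between the two changes by 0.9 kcal/mol, from +1.3 kcal/mol to +0.4 kcal/mol.

For this class the count runs over 190 pairs, which draw on 199 reactions: the median shift of a reaction energy is 8.5 kcal/mol in size, the median change of a difference 0.5 kcal/mol; eight in ten differences change by 0.8 kcal/mol or less; of 136 pairs with a lower member at B3LYP-D3(BJ)/def2-SVP, that member is still the lower at B3LYP-D3(BJ)/def2-TZVP in 128, the other one in none, and the call is too close in 8; the pairs counted for the class include this pair.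

If a pair is a new one of this class, estimate the difference at B3LYP-D3(BJ)/def2-TZVP by the one at B3LYP-D3(BJ)/def2-SVP; eight times out of ten the two lie within 0.8 kcal/mol; the ranking is kept in 128 of 136 ranked pairs; single reaction energies are shifted at least twice as much, 8.5 kcal/mol against 0.5 kcal/mol in the median; the 0.8 kcal/mol reflects how the differences scatter, not how accurate either level is.

This pair: a change of 0.9 kcal/mol in the difference, outside the 0.8 kcal/mol that covers eight pairs in ten; the ranking that can be given at B3LYP-D3(BJ)/def2-SVP, with the methylthio member lower, is too close to call at B3LYP-D3(BJ)/def2-TZVP.

How often such an estimate holds was counted on some computed cases of the class; for further cases it may hold less often.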